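What happens, bond by bond, in `Br[C@H:2]1[CH:4]=[CH:5][O:6]1>>Br/[CH:2]=[CH:4]/[CH:5]=[O:6]`?

Start with what sits at the reacting atoms: C2 carries a bromine and one hydrogen and is a stereocentre, bonded to O6 and C4, while C4 and C5 carry one hydrogen each and O6 carries nothing beyond its two ring bonds. As drawn, from left to right, this step is a four-electron ring opening of a 2H-oxete. The reactant is a four-membered ring of C2, C4, C5 and O6. O6-C2 breaks, and an open chain results. O6-C5 rises to a double bond, giving an aldehyde at C5; C5-C4 drops to a single bond; C4-C2 rises to a double bond, drawn with bromine and C5 trans to each other, and C2 is a stereocentre no longer.

As its zero a barrier has the reactant at its lowest located minimum; nothing was optimised in a solvent model: the gas-phase geometries are kept, and the energy in such a model is computed on them as they are; every barrier here is an electronic energy at B3LYP-D3(BJ)/def2-SVP. This step's barrier is 19.3 kcal/mol in a conductor-like polarizable continuum model of acetonitrile and 19.8 kcal/mol in the SMD (solvation model based on density) continuum model of acetonitrile: a change of +0.5 kcal/mol. Looking at all 318 counted steps of this class, the median shift of the barrier is +0.3 kcal/mol; eight of ten lie between +0.1 kcal/mol and +0.5 kcal/mol; this step belongs to those counted and lies at the upper edge of that span. As for a further step of this class, to get the barrier in the SMD model of acetonitrile, add 0.3 kcal/mol to the one in the conductor-like model of acetonitrile; the margin that goes with the estimate is 0.2 kcal/mol, the farthest that the span runs from its median; such a margin leaves each model's own error aside; more than half of the median shift is margin here (0.2 kcal/mol of 0.3 kcal/mol): the direction carries to a further step, the size much less so. Carried out on this step, the rule gives 19.3 kcal/mol plus 0.3 kcal/mol, that is 19.6 kcal/mol; the barrier computed in the SMD model of acetonitrile is 19.8 kcal/mol, so that 0.2 kcal/mol lies between the two, inside the margin; the barrier in the conductor-like model of acetonitrile, left as it is, lies 0.5 kcal/mol from the value computed in the SMD model of acetonitrile.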